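`COC(=O)[C:3]1=[C:9](CC#N)[C@@H:2]2CC[C@H:8]1[C:1]2=[O:7]`

A: Two bonds have to break, C2-C1 and C8-C1, in `COC(=O)[C:3]1=[C:9](CC#N)[C@@H:2]2CC[C@H:8]1[C:1]2=[O:7]>>COC(=O)[C:3]1=[CH:8]CC[CH:2]=[C:9]1CC#N.[C-:1]#[O+:7]`.

B: And what has to be made?

A: C2-C9 rises to a double bond, C3-C8 rises to a double bond and C1-O7 rises to a triple bond, while C9-C3 drops to a single bond. C1 bridges C2 and C8 and carries O7 as a ketone oxygen. C3 holds the ester group and C9 the cyanomethyl group.

B: What class of step is that?

A: As drawn, from left to right, this step is a cheletropic loss of carbon monoxide from a cyclic ketone to a diene.

B: How high is its saddle point, and how many different numbers can be quoted as the barrier? Which kind of energy do we take, and from which starting point?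

A: One convention first: unless something else is named, an energy here is an electronic energy at ωB97M-V/def2-TZVP on geometries from B3LYP-D3(BJ)/def2-SVP in the gas phase and a barrier is counted from the reactant at its lowest located minimum.

B: Then what is the bare figure?

A: The calculation gives a barrier of 38.5 kcal/mol at ωB97M-V/def2-TZVP//B3LYP-D3(BJ)/def2-SVP in the gas phase, in electronic energy, above the reactant at its lowest located minimum.

B: Now the zero-point term.

A: Next comes a barrier of 36.1 kcal/mol at ωB97M-V/def2-TZVP//B3LYP-D3(BJ)/def2-SVP in the gas phase, in electronic energy with zero-point energy, above the reactant at its lowest located minimum.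

B: And enthalpy?

A: Here we have a barrier of 36.5 kcal/mol at ωB97M-V/def2-TZVP//B3LYP-D3(BJ)/def2-SVP in the gas phase, in enthalpy, above the reactant at its lowest located minimum.

B: What about the quantity that enters a rate?

A: The free energy of activation is the difference in free energy between the transition state and the reactant, at a given temperature and standard state. For this saddle point we get a barrier of 35.5 kcal/mol at ωB97M-V/def2-TZVP//B3LYP-D3(BJ)/def2-SVP in the gas phase, in free energy (harmonic, 1 atm), above the reactant at its lowest located minimum.

B: And the low modes?

A: With those modes treated apart, the saddle point shows a barrier of 35.7 kcal/mol at ωB97M-V/def2-TZVP//B3LYP-D3(BJ)/def2-SVP in the gas phase, in free energy (low modes after Grimme, 1 atm), above the reactant at its lowest located minimum.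

B: What does the standard state do?

A: Here the calculation has a barrier of 35.5 kcal/mol at ωB97M-V/def2-TZVP//B3LYP-D3(BJ)/def2-SVP in the gas phase, in free energy (harmonic, 1 M), above the reactant at its lowest located minimum. Beside it stands a barrier of 35.7 kcal/mol at ωB97M-V/def2-TZVP//B3LYP-D3(BJ)/def2-SVP in the gas phase, in free energy (low modes after Grimme, 1 M), above the reactant at its lowest located minimum.

B: How large is the shift when the geometry method supplies the electronic energy as well?

A: Going from electronic energy to free energy (low modes after Grimme, 1 M) at B3LYP-D3(BJ)/def2-SVP in the gas phase lowers the barrier, counted from the reactant at its lowest located minimum, by 2.8 kcal/mol.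

B: From where is all this counted? The reactant is one molecule.

A: So far every barrier stands on the reactant at its lowest located minimum. The reactant end of the path is a minimum of its own, and from it we count a barrier of 37.6 kcal/mol at ωB97M-V/def2-TZVP//B3LYP-D3(BJ)/def2-SVP in the gas phase, in electronic energy, above the minimum at the reactant end of the path.

B: And where does the step lead?

A: The step carries a 6.5 kcal/mol reaction energy at ωB97M-V/def2-TZVP//B3LYP-D3(BJ)/def2-SVP in the gas phase, in electronic energy, between the minima at the two ends of the path. It also carries an 8.5 kcal/mol reaction energy at B3LYP-D3(BJ)/def2-SVP in the gas phase, in electronic energy, between the minima at the two ends of the path.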